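Question: which bonds change in `C1CC1[N+:9](=[CH2:4])[O-:8].C[N:2]=[CH2:5]>>C[N:2]1[O:8][N:9](C2CC2)[CH2:4][CH2:5]1`, and what barrier does this step have?

As drawn, from left to right, this step is a 1,3-dipolar cycloaddition of a nitrone to an imine. This way round is one of two ways in which these two partners could add; calculation alone does not settle which way such partners take in an experiment.

Two new bonds have to be made: C4-C5 forms and O8-N2 forms, and C4-N9 drops to a single bond, as does C5-N2. The nitrone `[CH2:4]=[N+:9]([O-:8])C1CC1` has a formally positive N9, which bears the cyclopropyl group, a formally negative O8, and the methylene carbon C4 doubly bonded to N9. The imine `[CH2:5]=[N:2]C` has the methylene carbon C5 doubly bonded to N2, and N2 bears a methyl group. The product `C[N:2]1[CH2:5][CH2:4][N:9](C2CC2)[O:8]1` holds a new five-membered ring of N2, O8, N9, C4 and C5, in which O8 links the two nitrogens, C4 and C5 are joined as methylene groups, and N9 and O8 carry no formal charge.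

The two barriers are taken from the separated molecules; one level serves throughout, B3LYP-D3(BJ)/def2-SVP in the gas phase, for geometries and harmonic frequencies too; in this class two molecules meet at the saddle point. The energy that vibrations keep at absolute zero, the zero-point energy, differs between starting point and saddle point: that difference is added to the electronic barrier. This step's correction, +2.0 kcal/mol, is the barrier with zero-point energy, 14.5 kcal/mol, less the electronic barrier, 12.5 kcal/mol. Four in five corrections among 65 counted steps of this class fall between +1.6 kcal/mol and +2.2 kcal/mol; the median is +2.0 kcal/mol; the step told here lies inside that range. With only the electronic barrier of a further step in hand: add 2.0 kcal/mol, keep 0.4 kcal/mol as margin; at least four of five counted steps lay inside. Applied here the rule yields 14.5 kcal/mol, the calculation 14.5 kcal/mol; that leaves 0.0 kcal/mol, which is inside the margin.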